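Which bonds does the step `[CH2:6]=[N+:2]=[N-:9].CN(c1ccccc1)[C:1]#[N:5]>>CN(c1ccccc1)[C:1]1=[N:5][N:9]=[N:2][CH2:6]1` make and change, and what stands at the atoms that carry them?

The step drawn here, read from left to right, is a 1,3-dipolar cycloaddition of a diazo compound to a nitrile.

Two bonds have to be made: C6-C1 and N9-N5. No bond is broken outright: every pair of atoms bonded on the left is still bonded on the right. C6-N2 drops to a single bond, and C1-N5 drops from the triple bond of the nitrile to a double bond.

The left side holds two molecules. One is diazomethane, a chain of three atoms: C6, a methylene end with two hydrogens, is double-bonded to N2, which bears the formal positive charge, and N2 is double-bonded to the end nitrogen N9, which bears the formal negative charge. The other is the nitrile: C1 is triply bonded to N5, and its remaining bond goes to an amine nitrogen that carries a methyl group and a phenyl group.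

The right side is one neutral molecule with a five-membered ring of two carbons and three nitrogens, in the order C1, N5, N9, N2, C6. The ring holds two double bonds, C1-N5 and N2-N9. C6 is a ring methylene, C1 bears the amine nitrogen outside the ring, and N5 and N9 carry no substituent.

One set of geometries, optimised at B3LYP-D3(BJ)/def2-SVP, serves both levels; electronic energies in the gas phase are used throughout; reaction energies are differences between the separate, relaxed molecules of the two sides. For this step the calculation gives a reaction energy of -21.4 kcal/mol at B3LYP-D3(BJ)/def2-SVP and of -17.4 kcal/mol at B3LYP-D3(BJ)/def2-TZVP, a shift of +4.0 kcal/mol. Over 63 counted steps of this class, the shift has its median at +4.6 kcal/mol; +3.6 kcal/mol to +6.5 kcal/mol holds eight of ten; among those counted, this step lies inside that span. On a further step of the class, add 4.6 kcal/mol to the value at B3LYP-D3(BJ)/def2-SVP, and the result estimates that step's reaction energy at B3LYP-D3(BJ)/def2-TZVP, allowing 1.9 kcal/mol (how far that span reaches from its median); it is the shift's spread that the margin measures: how near either level comes to the true value is another matter. Applied to this step, the rule turns -21.4 kcal/mol into -16.8 kcal/mol (plus 4.6 kcal/mol); the calculation at B3LYP-D3(BJ)/def2-TZVP has -17.4 kcal/mol; the difference, 0.6 kcal/mol, is inside the margin. On the same geometries the more reliable ωB97M-V/def2-TZVP gives this step a reaction energy of -24.5 kcal/mol.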